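The forecaster thought at once of an ene-type reaction between an alkene with an allylic hydrogen and a carbonyl group. The structures themselves say this much: partner A is `[CH2:3]=[CH:9][CH3:4]`, which bears H4, C3, C4 and C9, and partner B is `N[CH:7]=[O:8]`, which bears C7 and O8. Written out with labels, the step is `N[CH:7]=[O:8].[CH3:4][CH:9]=[CH2:3]>>N[CH:7]([OH:8])[CH2:3][CH:9]=[CH2:4]`. The drawn structures name the changes. C7-C3 forms, O8-H4 forms, and C4-H4 breaks. The double bond of the alkene moves over by one position, and the carbonyl group ends up as a hydroxyl group on a carbon that still carries its amino group. The six reacting atoms H4, C4, C9, C3, C7 and O8 can close a ring, so everything can happen in a single cyclic arrangement.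

From here on the reasoning is the forecaster's. The forecaster reasoned that the amino group on C7 shares its lone pair with the carbonyl group, and that this should make C7 a poor place for a carbon to attack. It reasoned, mistakenly, that the same sharing should stiffen the carbon-oxygen double bond that has to give way; in fact such sharing lengthens and softens that bond. The forecaster judged that the alkene would bring no help either, since it carries nothing but a plain methyl group. With no acid and no activating group on either side, the barrier was expected to be high for a thermal reaction of this type. On geometry, the forecaster argued that a reluctant carbonyl group should oblige the two carbons to come rather close before the top of the hill is reached. The hydrogen was expected to sit roughly midway between its old carbon and its new oxygen. The forecaster concluded that the transition state would be central.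

Now to what the calculation gives, geometry to begin with. The saddle point is a ring of six atoms and shows lengths of 2.11 Å for C7-C3 and 1.20 Å for O8-H4 and 1.43 Å for C4-H4 at the transition state. For scale at the ends of the path, the calculation gives C4-H4 measuring 1.10 Å at the reactant end of the path, and on the other side C7-C3 measuring 1.54 Å at the product end of the path and O8-H4 measuring 0.97 Å.

How far each bond has changed is a question of bond order, and here charges are IAO charges and bond orders are Wiberg bond orders in the IAO basis, at B3LYP-D3(BJ)/def2-SVP. On the carbon-carbon bond, C7-C3 has covered 44% of the way to its product bond order at the transition state. For the hydrogen in flight, O8-H4 has covered 55% of the way to its product bond order, and C4-H4 has covered 60% of the way to its product bond order. Across the set, the three forming and breaking bonds have made 53% of their change in bond order on average. As for the course of events, along the path the bonds change in one stage.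

Next comes the height of the hill, and a word on bookkeeping is needed: barriers are counted from the complex of the two partners; unless something else is named they are given in electronic energy, in the gas phase, at ωB97M-V/def2-TZVP//B3LYP-D3(BJ)/def2-SVP. The calculation gives a barrier of 46.1 kcal/mol in electronic energy above the complex of the two partners at ωB97M-V/def2-TZVP//B3LYP-D3(BJ)/def2-SVP in the gas phase. For the step as a whole it gives a reaction energy of 4.5 kcal/mol in electronic energy between the minima at the two ends of the path at ωB97M-V/def2-TZVP//B3LYP-D3(BJ)/def2-SVP in the gas phase.

Where does the cost sit? The calculation splits a barrier into what it takes to bend each partner and what the bent partners give back on meeting: the 44.8 kcal/mol of electronic energy to distort partner A, the 17.6 kcal/mol of electronic energy to distort partner B and the electronic interaction energy of -24.4 kcal/mol between them add up to the barrier of 38.0 kcal/mol in electronic energy above the separated molecules at B3LYP-D3(BJ)/def2-SVP in the gas phase. Between the two molecules, the electronic distortion energy of partner A at B3LYP-D3(BJ)/def2-SVP in the gas phase, 44.8 kcal/mol, is larger than that of partner B, 17.6 kcal/mol.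

That leaves the guesses, taken one at a time. On the carbon-carbon distance: the blind forecast of 2.10 Å for C7-C3 at the transition state came out 0.01 Å too short, which counts as a hit. On the oxygen end of the hydrogen transfer: the forecast of 1.30 Å for O8-H4 came out 0.10 Å too long, which counts as a hit. On the look of the saddle point: the blind forecast that the transition state would be central holds: this is a central transition state. On the energy: the blind forecast of 40.0 kcal/mol for the barrier in electronic energy above the complex of the two partners at ωB97M-V/def2-TZVP//B3LYP-D3(BJ)/def2-SVP in the gas phase came out 6.1 kcal/mol too low.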